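Look first at what sits on the reacting atoms. One reactant is `C=C`, two methylene ends joined by a double bond. The other is `CC(C)=CN`: one end of its carbon-carbon double bond bears two methyl groups, the neighbouring carbon bears one hydrogen and the amino group. You can send two hydrogens across in either direction, and that is the fork.

Which bonds change in channel 2? Read it off `[CH2:2]=[CH2:10].C[C:5](C)=[CH:4]N>>[CH:2]#[CH:10].C[CH:5](C)[CH2:4]N`. C2-H2 breaks and C10-H10 breaks, C5-H2 forms and C4-H10 forms. The products are `C#C` and `CC(C)CN`. And channel 1? Here the reaction is `[CH2:2]=[CH2:10].CC(C)=[CH:4][NH2:9]>>[CH3:10][CH3:2].CC(C)=[C:4]=[NH:9]`. C4-H4 breaks and N9-H9 breaks, C10-H4 forms and C2-H9 forms. The products are `CC` and `CC(C)=C=N`. In both channels the reacting atoms form a ring of six atoms at the transition state.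

What would you expect from the structures alone? The forecaster reasoned that the amino group next to the carbon-hydrogen bond of channel 1 would soften that bond. It reasoned that the nitrogen lone pair would ease the loss of the hydrogen on nitrogen. The two new bonds in the saturated two-carbon product should be strong ones. For channel 2 the forecaster argued that two strong vinylic bonds to hydrogen would have to be given up. It thought that the bonds made in return would be weaker, and that the two methyl groups would obstruct the incoming hydrogen. The forecaster expected that channel 1 would have the lower barrier.

A word on conventions: unless something else is named, an energy here is an electronic energy at B3LYP-D3/TZVP in the gas phase, and a barrier is counted from the separate reactants, each as the data set optimised it on its own. The energies are the RGD1 data set's own, at B3LYP-D3/TZVP; the set assigned each saddle point to its reaction with a trained classifier and reports no path followed from any of them at a DFT level; bond orders and charges are ours, at B3LYP-D3(BJ)/def2-SVP on the data set's geometries. On the two barriers, the blind forecast that channel 1 would have the lower barrier holds: the barrier in electronic energy at B3LYP-D3/TZVP in the gas phase (above the separate reactants, each as the data set optimised it on its own) on channel 2, 63.4 kcal/mol, is higher than that on channel 1, 47.7 kcal/mol. As for the size of the gap, the blind forecast of 12.0 kcal/mol for the gap by which channel 1 would lie below the other, both barriers taken in electronic energy at B3LYP-D3/TZVP in the gas phase (above the separate reactants, each as the data set optimised it on its own), came out 3.7 kcal/mol too small.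

In the calculation channel 1 has the lower barrier of the two channels told here, and the barrier in electronic energy at B3LYP-D3/TZVP in the gas phase (above the separate reactants, each as the data set optimised it on its own) of channel 2 lies 15.7 kcal/mol above that of channel 1. What about the two product sides? There the reaction energy in electronic energy at B3LYP-D3/TZVP in the gas phase (between the molecules of the two sides, each as the data set optimised it on its own) on channel 2, 21.7 kcal/mol, is higher than that on channel 1, -1.3 kcal/mol.

Now look inside the two saddle points. One definition before you do: by bond order is meant the Wiberg bond order in the IAO basis, by charge the IAO charge, at B3LYP-D3(BJ)/def2-SVP on the data set's geometries. Where do they lie? You find that the transition state is central in both channels. How far has each bond of channel 2 come? On the side of H2, C2-H2 has made 68% of its change in bond order at the transition state of channel 2, and C5-H2 has made 66% of its change in bond order. On the side of H10, C10-H10 has made 49% of its change in bond order, and C4-H10 has made 48% of its change in bond order. Setting the two breaking bonds side by side, C2-H2 is further along than C10-H10 at the transition state of channel 2. Turn to channel 1. For H4, C4-H4 has made 47% of its change in bond order at the transition state of channel 1, and C10-H4 has made 46% of its change in bond order. For H9, N9-H9 has made 56% of its change in bond order, and C2-H9 has made 54% of its change in bond order. On the two bonds to H4: at the transition state of channel 1, C4-H4 and C10-H4 are about equally far along.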